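`C1[C:9](C(F)(F)F)([CH2:5][N:2]2[CH2:1][CH2:6][CH:4]([CH2:3][CH2:7]2)[O:8][C@H]2CC[C@@H](CC2)Oc2cnc(S(C)(=O)=O)cn2)CCC1`

Look first at what hangs on the piperidine. N2 carries C5, a methylene that leads to C9, a fully substituted carbon holding a trifluoromethyl group and a cyclopentane ring. C4 carries O8, an ether oxygen that leads out to a cyclohexane and, past another ether oxygen, to a pyrazine with a methylsulfonyl group. Here is the whole molecule: `C1[C:9](C(F)(F)F)([CH2:5][N:2]2[CH2:1][CH2:6][CH:4]([CH2:3][CH2:7]2)[O:8][C@H]2CC[C@@H](CC2)Oc2cnc(S(C)(=O)=O)cn2)CCC1`. N2 and C4 face each other across the ring, and the two arms leave from those opposite corners. The step is a piperidine ring passing out of its chair. The ring atoms in play run C6-C1-N2-C7-C3-C4, and C4 joins back to C6. C1, C6, C3 and C7 are plain methylene carbons, and N2 is a tertiary amine with C1, C7 and C5 as neighbours. Behind the structures and energies stands a neural network potential, OrbMol v2. The drawing leaves a few things open. How do the two arms stand on the ring at the start? In the chair, C5 on N2 is equatorial and O8 on C4 is axial. The path starts from this chair, which need not be the lower one. Where does the ring go from there? A chair stands at the start and a twist-boat at the end. Does the arm on N2 sit still meanwhile? A turn about N2-C5 comes with the motion. How deep is the pucker along the way? In the chair the ring's puckering amplitude is 0.57 Å, at the top of the barrier 0.60 Å, in the twist-boat 0.74 Å. Now for the energies, read along the same path. Values are gas-phase electronic energy, measured from the first minimum. The step out of the chair carries a barrier of 9.2 kcal/mol. The path started from one starting conformer. The second minimum sits 4.3 kcal/mol above the first, which leaves 4.9 kcal/mol for the reverse step. The potential was built to copy ωB97M-V in def2-TZVPD. Every bond in the drawing stays in place along the path, from the cyclopentane at one end to the pyrazine at the other. This is the first leg of a ring inversion; the way on to the other chair was not computed.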